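Start at the axis: a carbonyl carbon bonded to a ring nitrogen, with the whole acyl group swinging about that bond. Compound P is `C1(/c2c(c(nn2-c2ccc(Cl)cc2Cl)C(=O)N[C@@H](c2ccccc2)C)[CH2:5][N:6]([C:4](=[O:3])[CH2:1]N)[CH2:2]1)=C\c1ccc(cc1)OC`, and C4-N6 is its axis. Compound Q is `[N:8]1([CH2:9][C@]2([C@H](OCCC2)C[CH2:12]1)Cc1cccnc1)[C:10](=[O:11])[CH2:7]Cc1c(nc2c(cccc2)c1)N`, and C10-N8 is its axis. Each shows a turn about the carbon-nitrogen bond in a tertiary amide. Reading the drawings, the axis looks alike in both: the nitrogen sits in a six-membered ring, its ring neighbours are methylene carbons (C2 and C5 in compound P, C9 and C12 in compound Q), and the carbonyl carbon carries a methylene too (C1 or C7). A neural network potential named OrbMol v2 produced both geometries and energies. Now the differences at the axis. In compound P, C1 bears an amino group, while in compound Q, C7 continues through a further methylene to an aminoquinoline. In compound P, C5 is attached to a pyrazole carbon, and C2 to a ring carbon with an exocyclic double bond to a methoxyphenyl-bearing carbon. In compound Q, C9 is attached to a ring carbon without hydrogen that carries a pyridinylmethyl group, and C12 to a ring methylene. The molecules differ in more than the groups next to the axis. The pyrazole of compound P also holds a dichlorophenyl group and a secondary amide, while the nitrogen ring of compound Q is fused to a saturated six-membered ring containing an oxygen.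

Take compound P first, tracking the ring neighbours around the carbonyl oxygen. At the start C2 of compound P stands on the side of O3, and at the end C5 does. At the start the dihedral angle O3-C4-N6-C2 of compound P is about 0°, at the saddle point 64°, at the end about -165°. The torsion angle O3-C4-N6-C5 of compound P goes from about 180° at the start to -61° at the saddle point and to about -10° at the end. At the transition state both groups on N6 of compound P lean toward O3, one on each face of the carbonyl plane. Next, the atoms on the axis itself. At the start C4-N6 of compound P is 1.36 Å, at the saddle point 1.44 Å, at the end 1.37 Å. The sum of the three bond angles at N6 of compound P goes from 360° at the start to about 335° in the transition state and to 355° at the end. C4-O3 of compound P goes from 1.22 Å at the start to 1.20 Å at the transition state and to 1.22 Å at the end. C4-C1 of compound P reads 1.51 Å at the transition state, against 1.53 Å at the start and 1.53 Å at the end.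

Now compound Q, read in the same order. At the start C12 of compound Q stands on the side of O11, and at the end C9 does. At the start the torsion O11-C10-N8-C12 of compound Q is about 10°, at the transition state 59°, at the end about -175°. The torsion O11-C10-N8-C9 of compound Q is about 180° at the start, -63° in the transition state and about 15° at the end. At the transition state C12 and C9 of compound Q straddle the carbonyl plane and lean toward O11. C10-N8 of compound Q reads 1.44 Å in the transition structure, against 1.36 Å at the start and 1.36 Å at the end. The angle sum at N8 of compound Q reads about 330° at the saddle point, against 360° at the start and 360° at the end. C10-O11 of compound Q goes from 1.22 Å at the start to 1.20 Å at the saddle point and to 1.22 Å at the end. At the start C10-C7 of compound Q is 1.52 Å, at the transition state 1.50 Å, at the end 1.52 Å.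

On to the energies. Values are gas-phase electronic energy, measured from the first minimum. The profiles give a saddle point 15.0 kcal/mol above the start for compound P and a climb of 21.4 kcal/mol to the saddle point for compound Q. A single starting conformer stands behind each barrier. End minus start of compound P is 0.0 kcal/mol, too little to call one the lower. The step of compound Q ends 4.1 kcal/mol above its start. That leaves 17.3 kcal/mol for the reverse step of compound Q. Each molecule has a single computed saddle point here, and more may exist. Set side by side, the climbs compare like this. Compound P passes over a barrier 6.4 kcal/mol lower than that of compound Q. A last note for my margin, on the method. OrbMol v2 was fitted to ωB97M-V in def2-TZVPD.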